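`C[C:3](=[O:1])[O:4][CH2:2][CH2:7]c1ccc(Br)cc1`

A methyl group sits on the carbonyl carbon C3 of the ester, and a para-bromophenyl group sits on C7, the carbon next to the methylene carbon C2 that carries the ester oxygen O4: `C[C:3](=[O:1])[O:4][CH2:2][CH2:7]c1ccc(Br)cc1>>C[C:3]([OH:1])=[O:4].Brc1ccc([CH:7]=[CH2:2])cc1`. The step drawn here, read from left to right, is an ester pyrolysis (syn elimination of an acid from a carboxylic or carbonic ester). The left side is one molecule, `C[C:3](=[O:1])[O:4][CH2:2][CH2:7]c1ccc(Br)cc1`, in which O4 links C3 to a two-carbon chain. C2 carries two hydrogens besides O4 and C7, and C7 carries H7, one further hydrogen and the aryl group. O1 is the carbonyl oxygen of this ester. The right side is two molecules: acetic acid, `C[C:3](=[O:4])[OH:1]`, and para-bromostyrene, `[CH2:2]=[CH:7]c1ccc(Br)cc1`. H7 passes from C7 to O1, where the H7-O1 bond is new on the product side. The H7-C7 bond is gone, and the C2-O4 bond is gone too. C7-C2 rises to a double bond, the alkene of the styrene, with C2 as its methylene end and C7 bearing the aryl group. O4-C3 rises to a double bond, and C3-O1 drops to a single bond. At the transition state the reacting atoms O1, C3, O4, C2, C7 and H7 form a ring of six atoms. The comparison is of electronic energies in the gas phase; reaction energies are differences between the separate, relaxed molecules of the two sides; the geometries come from B3LYP-D3(BJ)/def2-SVP and stay the same at both levels. This step's reaction energy is 17.9 kcal/mol at B3LYP-D3(BJ)/def2-SVP and 16.1 kcal/mol at ωB97M-V/def2-TZVP; the shift is -1.8 kcal/mol. Among the 220 steps counted for this class, the shift has its median at -2.0 kcal/mol; -3.3 kcal/mol to -0.9 kcal/mol holds eight of ten; among those counted, this step lies inside that span. For a further step in this class, the class's rule gives that step's reaction energy at ωB97M-V/def2-TZVP as the one at B3LYP-D3(BJ)/def2-SVP less 2.0 kcal/mol; 1.3 kcal/mol is the margin, as far as that span reaches from the median; the margin tells how well the one level can stand in for the other in this class, not how accurate either is. Worked on this step, 17.9 kcal/mol less 2.0 kcal/mol makes 15.9 kcal/mol; at ωB97M-V/def2-TZVP the calculation gives 16.1 kcal/mol; the difference, 0.2 kcal/mol, is inside the margin.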